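Bonds to make, by atom label, in `CC(=O)OC[C:7](=[O:10])[CH:3]=[C:9]=[O:5].[CH:2]#[CH:1]>>CC(=O)OC[c:7]1[o:10][cH:2][cH:1][c:9](=[O:5])[cH:3]1`: the new bonds O10-C2 and C9-C1. As drawn, from left to right, this step is a [4+2] cycloaddition of an alpha-oxoketene with an alkyne to a 4H-pyran-4-one.

The alpha-oxoketene `CC(=O)OC[C:7](=[O:10])[CH:3]=[C:9]=[O:5]` is built around a short chain. C7 carries the ketone oxygen O10 and is joined by a single bond to C3. C3 bears one hydrogen and a double bond to C9, and C9 has a double bond to O5. C3, C9 and O5 are the ketene end of the molecule. The remaining substituent on C7 is a methylene group, and that methylene carries the oxygen of an acetate ester. The ester group stands outside all the bonds that change. The alkyne `[CH:2]#[CH:1]` is acetylene itself: C2 triple-bonded to C1, with one hydrogen on each carbon.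

The ketone oxygen O10 is the atom that takes up C2, and the ketene carbon C9 is the atom that takes up C1. No bond breaks outright here; the other drawn changes are changes of order. O10-C7 drops to a single bond, C7-C3 rises to a double bond, C3-C9 drops to a single bond, and C2-C1 goes from a triple bond to a double bond. The oxoketene gives the four atoms O10, C7, C3 and C9 to the new ring, and the alkyne gives C2 and C1.

The product `CC(=O)OC[c:7]1[cH:3][c:9](=[O:5])[cH:1][cH:2][o:10]1` has that new six-membered ring, with O10 as its one ring oxygen. C9 now bears O5 as a ring carbonyl, C7 bears the methylene with the acetate, and C3, C2 and C1 bear one hydrogen each.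

The geometries come from B3LYP-D3(BJ)/def2-SVP; the barriers, electronic energies in the gas phase, count from the separated molecules. At B3LYP-D3(BJ)/def2-SVP this step's barrier is 15.9 kcal/mol, at ωB97M-V/def2-TZVP 22.5 kcal/mol: a move by +6.6 kcal/mol. Its class, 127 steps computed alike, has a median of +7.4 kcal/mol for that change, with eight of ten from +6.1 kcal/mol to +8.2 kcal/mol: this step lies inside that span. In eight of ten or more of these steps the class's median, added to the barrier at B3LYP-D3(BJ)/def2-SVP, gave the barrier at ωB97M-V/def2-TZVP to within 1.3 kcal/mol: on a next step of the class computed alike allow for that much. This step's own sum, 23.3 kcal/mol, misses its barrier at ωB97M-V/def2-TZVP by 0.8 kcal/mol: within the allowance; with nothing added the two barriers lie 6.6 kcal/mol apart; this step is itself among the 127 steps counted.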